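A: Take the step as drawn: `Fc1ccccc1/[CH:3]=[CH:5]/[CH2:9][N:1]=[N+:2]=[N-:7]>>Fc1ccccc1[C@H:3]([N:7]=[N+:2]=[N-:1])[CH:5]=[CH2:9]`. C3 carries a fluorophenyl ring and one hydrogen and is double-bonded to C5. C9 is a methylene group holding the azide through N1, and the terminal nitrogen of that azide is N7.

B: And on the right?

A: N7 sits on C3 now, next to the fluorophenyl ring, and C5 and C9 make up a vinyl group. The bond N7-C3 forms, N1-C9 breaks, C9-C5 rises to a double bond and C5-C3 drops to a single bond.

The step drawn here, read from left to right, is a [3,3]-sigmatropic shift of an allylic azide (Winstein rearrangement).

B: The azide is drawn with two double bonds on both sides, yet its ends swap roles: N1 is on carbon on the left, N7 on the right. Does N1-C9 open while N7-C3 closes, or does an intermediate lie between them?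

A: The path has a single stage.

B: How long are N7-C3 and N1-C9 at the transition state, and what are they at the ends of the path?

A: The optimised saddle point has N7-C3 at 2.14 Å and N1-C9 at 2.25 Å at the transition state. For scale, the calculation has N1-C9 measuring 1.48 Å at the reactant end of the path and N7-C3 measuring 1.48 Å at the product end of the path.

B: Which of the two has come further?

A: Charges are IAO charges and bond orders are Wiberg bond orders in the IAO basis, at B3LYP-D3(BJ)/def2-SVP. The bond orders there are a bond order of 0.34 for N7-C3 at the transition state and a bond order of 0.27 for N1-C9. N7-C3 has covered 36% of the way to its product bond order, and N1-C9 has covered 71% of the way to its product bond order. Along the path N7-C3 lags behind N1-C9.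

B: Where does that place the transition state between reactant and product?

A: The transition state is central. On average the two forming and breaking bonds stand at 54% of their change in bond order at the transition state, and the calculation adds a synchronicity of 0.67 at the transition state.

B: What do the remaining bonds of the chain look like at that point?

A: The carbon side has a bond order of 1.57 for C9-C5 at the transition state and a bond order of 1.36 for C5-C3. The azide side has a bond order of 1.88 for N7-N2 and a bond order of 1.94 for N2-N1.

B: Which way does charge move across the new bond?

A: Side by side, the calculation has N7 with a charge of -0.19 e at the reactant end of the path and N7 with a charge of -0.32 e at the transition state. The carbon has C3 with a charge of -0.13 e at the reactant end of the path and C3 with a charge of -0.03 e at the transition state.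

B: How high is the climb, and where does the step end?

A: What follows is enthalpy at ωB97M-V/def2-TZVP on geometries from B3LYP-D3(BJ)/def2-SVP in the gas phase wherever nothing else is named, with each barrier counted from the minimum at the reactant end of the path. The climb comes out as a 26.3 kcal/mol barrier in enthalpy above the minimum at the reactant end of the path at ωB97M-V/def2-TZVP//B3LYP-D3(BJ)/def2-SVP in the gas phase. The step ends with a 1.8 kcal/mol reaction energy in enthalpy between the minima at the two ends of the path at ωB97M-V/def2-TZVP//B3LYP-D3(BJ)/def2-SVP in the gas phase.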